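In `COC(OC)[CH2:8][OH:9].CC(C)[CH:7]=[O:1]>>COC(OC)[CH:8]=[O:9].CC(C)[CH2:7][OH:1]` the bonds H8-C7 and H9-O1 have to be made, and the bonds H8-C8 and O9-H9 have to be broken. The step drawn here, read from left to right, is an uncatalysed transfer of two hydrogens from an alcohol to a carbonyl group.

The alcohol, `COC([CH2:8][OH:9])OC`, is a two-carbon chain with a hydroxyl group at one end and a dimethyl acetal at the other. Its reacting carbon, C8, is a methylene carbon: it carries O9, H8, a second hydrogen that stays in place, and the acetal carbon. That acetal carbon bears two methoxy groups and one hydrogen, and C8 is the only reacting atom joined to it. O9 carries H9 and is joined to C8 by a single bond. The carbonyl compound, `CC(C)[CH:7]=[O:1]`, is an aldehyde. Its carbonyl carbon, C7, carries one hydrogen and an isopropyl group and is double-bonded to O1, which bears no hydrogen. The two molecules are separate as drawn, each without formal charge, and nothing else stands on either side of the arrow.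

H8 passes from C8 to C7, and H9 passes from O9 to O1. In the same step C8-O9 rises to a double bond and C7-O1 drops to a single bond. What is new in `COC([CH:8]=[O:9])OC` is an aldehyde group: C8 keeps one hydrogen and the acetal carbon, and O9 now bears no hydrogen. What is new in `CC(C)[CH2:7][OH:1]` is a primary alcohol: C7 now bears the former H8 beside its original hydrogen, and O1 now bears the former H9.

The geometries come from B3LYP-D3(BJ)/def2-SVP; the barriers, electronic energies in the gas phase, count from the separated molecules. +1.0 kcal/mol: by so much this step's barrier moves from M06-2X/def2-TZVP, 28.1 kcal/mol, to ωB97M-V/def2-TZVP, 29.1 kcal/mol. Among the 92 steps of its class computed alike the median move is +1.3 kcal/mol; between +0.9 kcal/mol and +1.6 kcal/mol lie eight of ten: this step lies inside that span. A next step of this class computed alike: its barrier at M06-2X/def2-TZVP plus the class's median, give or take 0.4 kcal/mol, is what to expect at ωB97M-V/def2-TZVP: it held in eight of ten or more of these steps. For this step too the sum came within the allowance: 29.4 kcal/mol, 0.3 kcal/mol from its barrier at ωB97M-V/def2-TZVP; taken as it is, the barrier at M06-2X/def2-TZVP misses that at ωB97M-V/def2-TZVP by 1.0 kcal/mol; this step is one of the 92 steps counted.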